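The bond to make in `FC(F)(F)[C:3](=[CH2:8])[N-:1][N+:9]#[C:6]c1cccnc1>>FC(F)(F)[C:3]1=[N:1][N:9]=[C:6](c2cccnc2)[CH2:8]1` is C6-C8, between the methylene end C8 and C6, the carbon that carries the pyridine ring. C6-C8 forms and closes a ring of five atoms: C3, N1, N9, C6 and C8. C3-C8 drops to a single bond. N1-C3 rises to a double bond. C6-N9 is drawn triple on the left and double on the right. The left side carries a formal negative charge on N1 and a formal positive charge on N9, and the right side carries no formal charge. C3 keeps its trifluoromethyl group throughout.

What kind of step is this? As drawn, from left to right, this step is a 1,5-electrocyclisation of an N-vinyl nitrile imine.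

Where do the geometries come from? The saddle point and the minima on both sides were optimised at B3LYP-D3(BJ)/def2-SVP, in the gas phase. Every other level in this account is a single point on those geometries.

How high is the barrier at the level of the geometries? Energies enter here. The setting, unless another is named: electronic energy, B3LYP-D3(BJ)/def2-SVP, the gas phase, with a barrier measured from the reactant at its lowest located minimum. The saddle point stands at a 19.5 kcal/mol barrier above the reactant at its lowest located minimum, in electronic energy at B3LYP-D3(BJ)/def2-SVP in the gas phase.

What do the single points give for the barrier? The calculation arrives at an 18.9 kcal/mol barrier above the reactant at its lowest located minimum, in electronic energy at M06-2X/6-31G(d)//B3LYP-D3(BJ)/def2-SVP in the gas phase. The remaining pair shares one functional across two basis sets. The first of the pair comes to a 16.1 kcal/mol barrier above the reactant at its lowest located minimum, in electronic energy at ωB97X-D/6-311+G(d,p)//B3LYP-D3(BJ)/def2-SVP in the gas phase. The second of the pair comes to a 16.9 kcal/mol barrier above the reactant at its lowest located minimum, in electronic energy at ωB97X-D/def2-TZVP//B3LYP-D3(BJ)/def2-SVP in the gas phase.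

What lies between the two ends of the step? The level of the geometries has a reaction energy of -36.8 kcal/mol between the reactant and the product, each at its lowest located minimum, in electronic energy at B3LYP-D3(BJ)/def2-SVP in the gas phase. The single points, in the same order, start with a reaction energy of -45.7 kcal/mol between the reactant and the product, each at its lowest located minimum, in electronic energy at M06-2X/6-31G(d)//B3LYP-D3(BJ)/def2-SVP in the gas phase. Next comes a reaction energy of -47.6 kcal/mol between the reactant and the product, each at its lowest located minimum, in electronic energy at ωB97X-D/6-311+G(d,p)//B3LYP-D3(BJ)/def2-SVP in the gas phase. The last of them stands at a reaction energy of -46.5 kcal/mol between the reactant and the product, each at its lowest located minimum, in electronic energy at ωB97X-D/def2-TZVP//B3LYP-D3(BJ)/def2-SVP in the gas phase.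

How far does each single point lie from the level of the geometries on the barrier? The order stays as before, one functional and then the pair. Set against B3LYP-D3(BJ)/def2-SVP, M06-2X/6-31G(d)//B3LYP-D3(BJ)/def2-SVP moves the barrier, counted from the reactant at its lowest located minimum, by 0.6 kcal/mol: the two values count as about the same; both barriers are in electronic energy in the gas phase. The pair opens with its first basis set. Set against B3LYP-D3(BJ)/def2-SVP, ωB97X-D/6-311+G(d,p)//B3LYP-D3(BJ)/def2-SVP lowers the barrier, counted from the reactant at its lowest located minimum, by 3.4 kcal/mol; both barriers are in electronic energy in the gas phase. The second basis set closes the account. Set against B3LYP-D3(BJ)/def2-SVP, ωB97X-D/def2-TZVP//B3LYP-D3(BJ)/def2-SVP lowers the barrier, counted from the reactant at its lowest located minimum, by 2.6 kcal/mol; both barriers are in electronic energy in the gas phase.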